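`Cl[C:7]([CH:10]=[C:1]=[O:2])=[O:6].FC(F)(F)[CH:9]=[O:8]>>FC(F)(F)[C@@H:9]1[O:6][C:7](Cl)=[CH:10][C:1](=[O:2])[O:8]1`

`Cl[C:7]([CH:10]=[C:1]=[O:2])=[O:6].[CH2:9]=[O:8]>>Cl[C:7]1=[CH:10][C:1](=[O:2])[O:8][CH2:9][O:6]1`

Taken from left to right as drawn, the one reaction is a [4+2] cycloaddition of an alpha-oxoketene with a carbonyl compound to a 1,3-dioxin-4-one and so is the other.

The trifluoromethyl member and the hydrogen member have one and the same alpha-oxoketene on the left-hand side: a chain O2, C1, C10, C7, O6, in which C1 is double-bonded to both O2 and C10, while C7 carries the chlorine and is double-bonded to O6. Beside it stands the carbonyl compound, with its double bond between C9 and O8. The right-hand side of each reaction is a single molecule, a six-membered ring that runs C9, O6, C7, C10, C1, O8 and back to C9. Two bonds form, the same ones in both reactions: O6-C9 and C1-O8 are the new bonds. O6-C7 drops to a single bond. C10-C1 drops to a single bond. C9-O8 drops to a single bond. C7-C10 rises to a double bond. The one group that is changed stands on C9, itself an atom whose bonds change: the trifluoromethyl member has a trifluoromethyl group there, and the hydrogen member has a hydrogen in its place. On the left-hand side that group is attached to the carbonyl carbon; on the right-hand side it is attached to the ring carbon between O6 and O8.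

What is compared throughout is the electronic reaction energy at B3LYP-D3(BJ)/def2-SVP; right-hand side less left-hand side, taken between the separate, relaxed molecules of the two sides: that is either member's reaction energy; a difference of 1.0 kcal/mol or less is too close to call; above that, the lower reaction energy is the more negative or less positive one; reactants and products keep their gas-phase structures, and the solvent model is applied to these in a single-point calculation.

In the gas phase the trifluoromethyl member shows a reaction energy of -22.8 kcal/mol, the hydrogen member one of -24.5 kcal/mol: the hydrogen member is lower in reaction energy by 1.7 kcal/mol.

The trifluoromethyl member has a reaction energy of -22.0 kcal/mol in a conductor-like polarizable continuum model of toluene, the hydrogen member one of -24.1 kcal/mol; the hydrogen member's reaction energy is the lower of the two, by 2.1 kcal/mol.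

Run the hydrogen member's reaction forwards and the trifluoromethyl member's backwards, on paper: the energy of that exchange is the hydrogen member's reaction energy less the trifluoromethyl member's.

On going from the gas phase to the conductor-like model of toluene the reaction energy of the trifluoromethyl member shifts by +0.8 kcal/mol, the one of the hydrogen member by +0.4 kcal/mol: the difference goes from -1.7 kcal/mol to -2.1 kcal/mol, a change of 0.4 kcal/mol.

Within the class (824 counted pairs from 468 reactions), by size, reaction energies shift by 0.9 kcal/mol in the median and differences change by 0.3 kcal/mol; eight in ten differences change by no more than 0.6 kcal/mol; 551 pairs can be ranked in the gas phase, and in the conductor-like model of toluene the ranking is unchanged in 524, reversed in none and lost, as too close, in 27; that count includes this pair.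

If a further pair from the class is to be judged, the difference in the gas phase serves as the estimate in the conductor-like model of toluene, to within 0.6 kcal/mol eight times out of ten; in 524 of the 551 ranked pairs the lower member stays the same; single reaction energies are shifted at least twice as much, 0.9 kcal/mol against 0.3 kcal/mol in the median; what is measured is the change of medium, not the error of the continuum model.

This pair's own difference changes by 0.4 kcal/mol between the two settings, within the rule's 0.6 kcal/mol; and the hydrogen member keeps the lower reaction energy from the gas phase to the conductor-like model of toluene.

How often such an estimate holds was counted on some computed cases of the class; for further cases it may hold less often.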